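What does the step `FC(F)(F)[C:8]#[N+:9][O-:1].O=C1C=CC(=O)[CH:5]=[C:4]1Cl>>O=C1C=CC(=O)[C@@H:5]2[O:1][N:9]=[C:8](C(F)(F)F)[C@:4]12Cl` do to its bonds, and what do its barrier and the steps of its class say for a next step of that class?

In `[O-:1][N+:9]#[C:8]C(F)(F)F`, a trifluoromethyl group sits on C8, and C8 is triply bonded to N9, which bears a formal positive charge and carries O1 with a formal negative charge. The six-membered ring of `O=C1C=CC(=O)[C:4](Cl)=[CH:5]1`, a para-benzoquinone, holds two carbonyl groups and two carbon-carbon double bonds. Chlorine sits on C4 and hydrogen on C5, the two ends of one of those double bonds, and each of these two atoms has a carbonyl carbon as its other ring neighbour.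

The step drawn here, read from left to right, is a 1,3-dipolar cycloaddition of a nitrile oxide to an alkene.

The double bond that reacts is C4-C5, the one that carries the chlorine. The other ring double bond, with hydrogen on both its ends, and the two carbonyl groups stand unchanged in the product. The chain C8, N9, O1 adds across C4-C5: C8-C4 forms, joining the carbon end of the chain to the carbon that bears chlorine, and O1-C5 forms, joining the oxygen end to the carbon that bears hydrogen. C8-N9 drops to a double bond and C4-C5 drops to a single bond. O1-N9 is drawn as a single bond on both sides of the arrow. The formal charges on N9 and O1 are absent from the product. At the saddle point the reacting atoms form a ring of five atoms.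

The product has a new five-membered ring of C4, C5, O1, N9 and C8, fused to the six-membered ring through C4-C5. C4 now bears chlorine, C8, C5 and a carbonyl carbon; C5 bears hydrogen and O1; C8 carries the trifluoromethyl group. C4 and C5 are drawn as stereocentres.

On geometries from B3LYP-D3(BJ)/def2-SVP throughout: electronic energies in the gas phase, with barriers from the separated molecules. +4.4 kcal/mol: by so much this step's barrier moves from B3LYP-D3(BJ)/def2-SVP, 9.7 kcal/mol, to B3LYP-D3(BJ)/def2-TZVP, 14.1 kcal/mol. The class's own record, 1,453 steps computed alike: a median move of +2.9 kcal/mol, eight of ten from +2.1 kcal/mol to +4.0 kcal/mol: this step lies over the upper end of that span. A next step of this class computed alike: its barrier at B3LYP-D3(BJ)/def2-SVP plus the class's median, give or take 1.1 kcal/mol, is what to expect at B3LYP-D3(BJ)/def2-TZVP: it held in eight of ten or more of these steps. This step's own sum, 12.6 kcal/mol, misses its barrier at B3LYP-D3(BJ)/def2-TZVP by 1.5 kcal/mol: more than the allowance.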